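How high is the barrier in the step below, and how long is the forming bond at its top?

The step as drawn is `C([CH:3]=[CH2:4])Oc1c(ccc(Cl)[c:2]1)C1O[C@@H]([C@@H](N=1)C(OCC)=O)C>>[C@@H]1(OC(=N[C@H]1C(OCC)=O)c1ccc([c:2]2c1OC[CH:3][CH2:4]2)Cl)C`. This is a six-membered ring closure by an aryl radical onto an allyl group.

In the reactant the unpaired electron sits on the aryl carbon C2. One neighbour of C2 carries the chlorine and the other carries the oxygen of the allyl ether. From that oxygen a methylene group joins on to C3, which is doubly bonded to the terminal carbon C4. The next ring carbon along bears the five-membered ring with its ester and methyl groups.

One bond forms, C4-C2, and none breaks as drawn. C4-C3 turns into a single bond, and in the product the unpaired electron stands on C3. The new ring in the product has six members.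

Two questions about geometry are open. How far apart are C4 and C2 in the transition state? And has C4-C3 stretched there, set beside the reactant?

The computation gives C4-C2 at 2.35 Å in the transition state and a C4-C3 distance of 1.34 Å at the saddle point. The reactant has a C4-C3 length of 1.32 Å in the path's first minimum. The optimised product has C4-C2 of length 1.51 Å at the path's end and a C4-C3 distance of 1.48 Å at the path's end.

How high, then, is the barrier, and where does the step finish? For the energies, the measure is gas-phase free energy (low modes treated after Grimme, 1 atm and 298 K), from the minimum at the start of the path. The energies and coordinates were taken from OrbMol v2, a neural network potential. This closure has a barrier of 3.7 kcal/mol. The step carries a -41.0 kcal/mol reaction energy, between the path's two minima. The path was followed from a single starting conformer. The potential was built to copy ωB97M-V in def2-TZVPD.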